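`Cc1ccc(/[CH:6]=[S+:9]/[O-:5])cc1.C[C:2]#[C:8]Br>>Cc1ccc([C@@H:6]2[S:9][O:5][C:2](C)=[C:8]2Br)cc1`

`CC(C)/[CH:6]=[S+:9]/[O-:5].C[C:2]#[C:8]Br>>CC(C)[C@@H:6]1[S:9][O:5][C:2](C)=[C:8]1Br`

The pair shown is made of two reactions of a single class: from left to right as drawn, a 1,3-dipolar cycloaddition of a sulfine (a thiocarbonyl oxide) to an alkyne each time.

One change between the two reactions: the group on C6 is 4-methylphenyl in the 4-methylphenyl member and isopropyl in the isopropyl member. Left-hand side, in both: two molecules. One is a sulfine, with C6 double-bonded to S9, O5 on S9, a formal plus on S9 and a formal minus on O5. The other is an alkyne, C2 triple-bonded to C8, with a methyl group on C2 and bromine on C8. Right-hand side: one molecule, a ring of five atoms, running C6, S9, O5, C2, C8 and back to C6. New on the right are C6-C8 and O5-C2. As drawn, no bond is gone outright. C6-S9 drops to a single bond, C8-C2 goes from triple to double, and the formal charges on S9 and O5 are gone. The changed group sits directly on C6, one of the atoms whose bonds change, on both sides: on the sulfine carbon at the left, on a ring carbon at the right. In the 4-methylphenyl member the atom bonded to C6 is a carbon of the aryl ring, with the methyl group para to it; in the isopropyl member it is the central carbon, which bears two methyl groups.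

Structures are not part of the comparison: reactants and products are those of B3LYP-D3(BJ)/def2-SVP, and so are the harmonic frequencies; right-hand side less left-hand side, taken between the separate, relaxed molecules of the two sides: that is either member's reaction energy; the reaction energies compared come from the single level B3LYP-D3(BJ)/def2-SVP, for the gas phase; a difference of 1.0 kcal/mol or less is too close to call; above that, the lower reaction energy is the more negative or less positive one; in the free energies the temperature is 298.15 K and each molecule is an ideal gas at 1 atm; two molecules end as one in both reactions: translation and rotation are given up for vibration, a loss of entropy that the free energy counts and the electronic energy does not.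

In electronic energy, -66.4 kcal/mol is computed as the reaction energy of the 4-methylphenyl member, -71.9 kcal/mol as that of the isopropyl member: the isopropyl member is lower in reaction energy by 5.5 kcal/mol.

In free energy the reaction energy of the 4-methylphenyl member is -50.4 kcal/mol and that of the isopropyl member -55.1 kcal/mol; the isopropyl member's reaction energy is the lower of the two, by 4.7 kcal/mol.

Subtracting the 4-methylphenyl member's reaction energy from the isopropyl member's gives the energy of a formal exchange: the isopropyl member's reaction forwards, the 4-methylphenyl member's backwards.

From electronic energy to free energy, +16.0 kcal/mol is the shift of the 4-methylphenyl member's reaction energy and +16.8 kcal/mol that of the isopropyl member's; the difference was -5.5 kcal/mol and becomes -4.7 kcal/mol: a change of 0.8 kcal/mol.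

From 461 reactions of this class 566 pairs were formed and counted: the median sizes are 17.2 kcal/mol for the shift of a reaction energy and 0.6 kcal/mol for the change of a difference; in eight pairs out of ten the change stays at 1.0 kcal/mol or less; of 435 pairs with a lower member in electronic energy, that member is still the lower in free energy in 403, the other one in none, and the call is too close in 32; that count includes this pair.

For one more pair from the class, the difference in free energy can be put equal to the one in electronic energy, a rule that is off by 1.0 kcal/mol or less eight times out of ten; the ranking is kept in 403 of 435 ranked pairs; for a single reaction energy the median shift is 17.2 kcal/mol, two times the difference's 0.6 kcal/mol or more; agreement between the two settings is counted; the accuracy of the harmonic treatment is a separate matter.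

The rule, applied to this pair, misses by 0.8 kcal/mol, within the 1.0 kcal/mol allowed; and the isopropyl member keeps the lower reaction energy from electronic energy to free energy.

How often such an estimate holds was counted on some computed cases of the class; for further cases it may hold less often.

A basis as small as def2-SVP describes oxidised sulfur poorly. B3LYP-D3(BJ)/def2-SVP puts the electronic reaction energies too low: on the same geometries ωB97M-V/def2-TZVP gives -57.7 kcal/mol for the 4-methylphenyl member and -59.8 kcal/mol for the isopropyl member.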